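`c1ccc([C:6]2=[N:1][C@H:5](c3ccccc3)[CH2:8]2)cc1`

A phenyl group sits on C6 and another on C5 of the reactant, `c1ccc([C:6]2=[N:1][C@H:5](c3ccccc3)[CH2:8]2)cc1`. The reactant's ring has four atoms. N1 and C6 share a double bond, C5 is bonded to N1 and holds one hydrogen, and C8 is a methylene carbon joined to both of the carbons that bear phenyl groups.

The step as drawn runs to `c1ccc([C:6](/[N:1]=[CH:5]/c2ccccc2)=[CH2:8])cc1`. As drawn, from left to right, this step is a four-electron ring opening of a 1-azetine. C8-C5 breaks. C8-C6 rises to a double bond and N1-C5 rises to a double bond, while C6-N1 drops to a single bond. The phenyl groups stay on C6 and C5.

How high is the saddle point between these two structures, and what does the word barrier name here? What follows is electronic energy at ωB97M-V/def2-TZVP on geometries from B3LYP-D3(BJ)/def2-SVP in the gas phase wherever nothing else is named, with each barrier counted from the reactant at its lowest located minimum. The calculation finds a barrier in electronic energy above the reactant at its lowest located minimum at ωB97M-V/def2-TZVP//B3LYP-D3(BJ)/def2-SVP in the gas phase that comes to 30.9 kcal/mol.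

What becomes of that figure when the vibrations of the molecule enter, one term at a time? With zero-point energy included, the step has a barrier in electronic energy with zero-point energy above the reactant at its lowest located minimum at ωB97M-V/def2-TZVP//B3LYP-D3(BJ)/def2-SVP in the gas phase that comes to 29.3 kcal/mol. Enthalpy comes next, and the count stands at a barrier in enthalpy above the reactant at its lowest located minimum at ωB97M-V/def2-TZVP//B3LYP-D3(BJ)/def2-SVP in the gas phase that comes to 29.2 kcal/mol.

And the free energy? Taking every vibration as harmonic, the calculation arrives at a barrier in free energy (harmonic, 1 atm) above the reactant at its lowest located minimum at ωB97M-V/def2-TZVP//B3LYP-D3(BJ)/def2-SVP in the gas phase that comes to 29.9 kcal/mol.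

Does the handling of the soft vibrations change this figure? The treatment of low modes after Grimme gives each vibration an entropy between that of a harmonic oscillator and that of a free rotor, closer to the rotor the softer the vibration, and it leaves zero-point energy and enthalpy harmonic. On that footing the step shows a barrier in free energy (low modes after Grimme, 1 atm) above the reactant at its lowest located minimum at ωB97M-V/def2-TZVP//B3LYP-D3(BJ)/def2-SVP in the gas phase that comes to 29.5 kcal/mol.

What remains of the kinds of energy is the standard state. Taken at the other standard state, the harmonic treatment brings a barrier in free energy (harmonic, 1 M) above the reactant at its lowest located minimum at ωB97M-V/def2-TZVP//B3LYP-D3(BJ)/def2-SVP in the gas phase that comes to 29.9 kcal/mol. The treatment of low modes, at that same state, brings a barrier in free energy (low modes after Grimme, 1 M) above the reactant at its lowest located minimum at ωB97M-V/def2-TZVP//B3LYP-D3(BJ)/def2-SVP in the gas phase that comes to 29.5 kcal/mol.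

From where is the barrier counted? A single molecule opens here, and the path itself begins at a minimum of its own. From that starting point the step shows a barrier in electronic energy above the minimum at the reactant end of the path at ωB97M-V/def2-TZVP//B3LYP-D3(BJ)/def2-SVP in the gas phase that comes to 30.9 kcal/mol.

Where does the step lead? The opening has a reaction energy of -2.9 kcal/mol in electronic energy between the minima at the two ends of the path at ωB97M-V/def2-TZVP//B3LYP-D3(BJ)/def2-SVP in the gas phase. The step also has a reaction energy of -8.3 kcal/mol in electronic energy between the minima at the two ends of the path at B3LYP-D3(BJ)/def2-SVP in the gas phase.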